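`COC(=O)O[CH2:1][C:4](=O)[CH:7]=[N+:3]=[N-:2]`

Both diazo ketones share one reacting core. C1 is a methylene carbon bonded to the carbonyl carbon C4, and C4 is bonded to the diazo carbon C7, which carries N3 with N2 at the end. In `COC(=O)O[CH2:1][C:4](=O)[CH:7]=[N+:3]=[N-:2]` C1 bears the methoxycarbonyloxy group, attached through an oxygen. In `[N-:2]=[N+:3]=[CH:7][C:4](=O)[CH2:1]C1OCCO1` C1 bears an acetal ring, attached through the ring carbon that lies between the ring oxygens. In both, C1-C7 forms, C1-C4 breaks and C7-N3 breaks, giving a ketene and dinitrogen. The one change sits on C1, an atom that loses a bond and gains one.

What should such a group do to the barrier? The forecaster reasoned that C1 would be electron-poor as it bridged C4 and C7. Whatever feeds electron density into C1 should lower the barrier, and whatever pulls density away should raise it. The forecaster thought the ring oxygens of the acetal member would act only through the bonds and pull mildly on C1. The carbonate oxygen of the methoxycarbonyloxy member should overlap directly with the empty character developing on C1. Its lone-pair help should outweigh its inductive pull. The forecaster judged that nitrogen loss would carry the main cost in both members. It expected the methoxycarbonyloxy member to have the lower barrier by a modest margin.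

Barriers are counted from the reactant at its lowest located minimum; unless something else is named they are given in electronic energy, in the gas phase, at ωB97M-V/def2-TZVP//B3LYP-D3(BJ)/def2-SVP. As to the order of the two barriers, the blind forecast that the methoxycarbonyloxy member would have the lower barrier does not hold: the barrier in electronic energy above the reactant at its lowest located minimum at ωB97M-V/def2-TZVP//B3LYP-D3(BJ)/def2-SVP in the gas phase for the 1,3-dioxolan-2-yl member, 32.4 kcal/mol, is lower than that for the methoxycarbonyloxy member, 37.2 kcal/mol. The blind forecast of 1.5 kcal/mol for the gap by which the methoxycarbonyloxy member would lie below the other, both barriers taken in electronic energy above the reactant at its lowest located minimum at ωB97M-V/def2-TZVP//B3LYP-D3(BJ)/def2-SVP in the gas phase, came out 6.3 kcal/mol too large. In the calculation, the barrier in electronic energy above the reactant at its lowest located minimum at ωB97M-V/def2-TZVP//B3LYP-D3(BJ)/def2-SVP in the gas phase of the methoxycarbonyloxy member lies 4.8 kcal/mol above that of the 1,3-dioxolan-2-yl member.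

What do the transition states look like? By bond order is meant the Wiberg bond order in the IAO basis, by charge the IAO charge, at B3LYP-D3(BJ)/def2-SVP. The transition state is central in both members.

The group sits on C1. The bonds to ask about next are C1-C4 and C1-C7. At C1, at the transition state of the methoxycarbonyloxy member, C1-C4 and C1-C7 are about equally far along.

And the bond to dinitrogen? C7-N3 is further along than C1-C7 at the transition state of the methoxycarbonyloxy member, and at the transition state of the methoxycarbonyloxy member, C1-C4 is less advanced than C7-N3. At the transition state of the 1,3-dioxolan-2-yl member, C7-N3 is further along than C1-C7, and at the transition state of the 1,3-dioxolan-2-yl member, C1-C4 is less advanced than C7-N3.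

What charge sits on the atoms of the shift? The charge on C1 at the transition state of the 1,3-dioxolan-2-yl member, -0.27 e, is more negative than that at the transition state of the methoxycarbonyloxy member, -0.06 e. C4 carries a charge of 0.31 e on C4 at the transition state of the methoxycarbonyloxy member, and a charge of 0.33 e on C4 at the transition state of the 1,3-dioxolan-2-yl member. The two members are about the same in the mean share of their change in bond order that the three forming and breaking bonds have made, the charge on C7 and the charge on N3, all at the transition state.

How evenly do the bonds change? The calculation has a synchronicity of 0.49 at the transition state of the methoxycarbonyloxy member, beside a synchronicity of 0.44 at the transition state of the 1,3-dioxolan-2-yl member.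

Where does the step end? The optimised products give a reaction energy for the methoxycarbonyloxy member of -36.3 kcal/mol in electronic energy between the separate, relaxed molecules of the two sides at ωB97M-V/def2-TZVP//B3LYP-D3(BJ)/def2-SVP in the gas phase. Next to it stands a reaction energy for the 1,3-dioxolan-2-yl member of -35.3 kcal/mol in electronic energy between the separate, relaxed molecules of the two sides at ωB97M-V/def2-TZVP//B3LYP-D3(BJ)/def2-SVP in the gas phase.

How far does the effect hang on the level? The barrier in electronic energy above the reactant at its lowest located minimum at B3LYP-D3(BJ)/def2-SVP in the gas phase for the methoxycarbonyloxy member, 45.8 kcal/mol, is higher than that for the 1,3-dioxolan-2-yl member, 44.4 kcal/mol.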